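I look at the two molecules the way the forecaster did. The forecaster thought of a dipole meeting an alkyne in one step. To fix names: partner A is `COc1ccc([CH:9]=[N+:2]=[N-:4])cc1`, which bears N2, N4 and C9, and partner B is `[CH:3]#[C:6]C`, which bears C3 and C6. In the drawn structures C9 carries the methoxyphenyl ring and N4 is the terminal nitrogen. C6 carries the methyl group and C3 is the terminal alkyne carbon. C9-C6 forms. N4-C3 forms. The product holds a ring of five atoms.

Now the reasoning toward the guesses. The forecaster reasoned that C9 is nucleophilic and that the methoxyphenyl group makes it more so. It thought that the alkyne carries nothing to activate it. The forecaster concluded that the main donation should run from the dipole toward the alkyne. The carbon end was expected to make the tighter contact, and the nitrogen end was expected to sit at the longer distance. The forecaster argued that the methyl group on C6 would keep the two distances from differing much. For the barrier, the forecaster reasoned that an unactivated alkyne should make the climb high for this kind of addition. It reasoned that joining two molecules should cost entropy, so the free energy barrier should stand above the electronic one. On the look of the saddle point, the forecaster judged that the forming bonds would still be long, yet it thought that bending and loss of pi bonding would be under way. The guess was a central transition state.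

I move to the calculation, geometry first. At the saddle point the reacting atoms form a ring of five atoms. The optimised structure has C9-C6 at 2.28 Å at the transition state. On that distance, the forecast of 2.25 Å for C9-C6 was 0.03 Å too short, which counts as a hit. The nitrogen contact comes next, and I find N4-C3 at 2.24 Å. The forecast of 2.40 Å for N4-C3 was 0.16 Å too long. For scale, the path ends with C9-C6 at 1.51 Å at the product end of the path and N4-C3 at 1.43 Å.

Next I ask what the climb costs. A convention is needed here: what follows is free energy (harmonic, 1 M) at ωB97M-V/def2-TZVP on geometries from B3LYP-D3(BJ)/def2-SVP in the gas phase wherever nothing else is named, with each barrier counted from the separated molecules. I start with the split into parts: the 18.3 kcal/mol of electronic energy to distort partner A, the 10.2 kcal/mol of electronic energy to distort partner B and the electronic interaction energy of -14.6 kcal/mol between them add up to the barrier of 13.9 kcal/mol in electronic energy above the separated molecules at B3LYP-D3(BJ)/def2-SVP in the gas phase. Between the two partners, the electronic distortion energy of partner B at B3LYP-D3(BJ)/def2-SVP in the gas phase, 10.2 kcal/mol, is smaller than that of partner A, 18.3 kcal/mol. Then the quantity that was asked for. The calculation gives a 27.6 kcal/mol barrier in free energy (harmonic, 1 M) above the separated molecules at ωB97M-V/def2-TZVP//B3LYP-D3(BJ)/def2-SVP in the gas phase. As to this height, the blind forecast of 29.0 kcal/mol for the barrier in free energy (harmonic, 1 M) above the separated molecules at ωB97M-V/def2-TZVP//B3LYP-D3(BJ)/def2-SVP in the gas phase was 1.4 kcal/mol too high, which counts as a hit. Beyond the saddle point lies a reaction energy of -38.6 kcal/mol in free energy (harmonic, 1 M) between the separate, relaxed molecules of the two sides at ωB97M-V/def2-TZVP//B3LYP-D3(BJ)/def2-SVP in the gas phase.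

Last question: how far have the bonds come at the saddle point? One more convention: the charges are IAO charges and the bond orders are of Wiberg's kind, in the IAO basis, at B3LYP-D3(BJ)/def2-SVP. For the two new bonds, the bond order of C9-C6 at the transition state, 0.29, and that of N4-C3, 0.29, are about the same. The old bonds show a bond order of 1.26 for C9-N2 at the transition state, a bond order of 2.55 for C6-C3 and a bond order of 2.27 for N2-N4. In terms of progress, on average the two forming bonds stand at 27% of their change in bond order. Where the saddle point sits on the path is now settled: the blind forecast that the transition state would be central does not hold: this is an early transition state.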